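`[Rh+2:6]<-1<-2<-3<-4(<-[n:5]5c(ccc([C@]6(OC(=O)NC6=O)C(C)C)c5)-c5[cH:1]c6ccccc6cc5)([O:2]C(C(C)(C)C)=[O:4])<-[c]5([c-]1(C)[c]2([c]3([c]45C)C)C)C`

The organic partner is a pyridine held on rhodium through its nitrogen N5. The carbon beside N5 carries a naphthalene, and further round the pyridine sits a stereocentre that bears an isopropyl group and belongs to an oxazolidinedione ring. The step reads `[Rh+2:6]<-1<-2<-3<-4(<-[n:5]5c(ccc([C@]6(OC(=O)NC6=O)C(C)C)c5)-c5[cH:1]c6ccccc6cc5)([O:2]C(C(C)(C)C)=[O:4])<-[c]5([c-]1(C)[c]2([c]3([c]45C)C)C)C>>[Rh+2:6]<-1<-2<-3<-4<-5([c:1]6c7ccccc7ccc6-c6[n:5]1cc([C@]1(C(C)C)C(=O)NC(=O)O1)cc6)(<-[c]1([c]5([c]4(C)[c-]2([c]13C)C)C)C)<-[O:2]=C([OH:4])C(C)(C)C`. The source of energies and coordinates is OrbMol v2 (a neural network potential). In the starting complex Rh6 carries pentamethylcyclopentadienyl and pivalate. The step is a carbon-hydrogen cleavage at rhodium in which a bound carboxylate takes the hydrogen. In the drawing Rh6-C1 and H1-O4 form while C1-H1 breaks.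

C1 is the naphthalene carbon lying between the carbon joined to the pyridine and a ring-fusion carbon. The new bond at C1 closes a ring through Rh6, N5, the carbons of the link between the aromatic rings and C1. O2 stays attached to Rh6 at both ends of the drawing, while O4 becomes the hydroxyl oxygen of a pivalic acid that remains on the metal. The oxazolidinedione ring keeps all its bonds from start to end, and the stereocentre keeps its substituents. At the start C1 is within reach of Rh6, a contact that is not drawn. The start is the form with one carboxylate arm free, and the cost of reaching it from the chelate is left out.

How far has the hydrogen travelled at the transition state, and how much of the new metal-carbon bond is in place there? C1-H1 runs from 1.09 Å before the step to 1.34 Å at the transition state. H1-O4 is 1.30 Å in the transition structure and 0.98 Å after the step. Rh6-C1 is 2.21 Å at the transition state, against 2.56 Å before the step and 2.05 Å after the step. Does the hydrogen pass in line between carbon and oxygen? The angle C1-H1-O4 measures 167° at the saddle point. Do the two anchors on the metal hold during the transfer? Rh6-N5 moves from 2.09 Å before the step to 2.07 Å in the transition structure and to 2.08 Å after the step. Rh6-O2 is 2.05 Å before the step, 2.10 Å at the saddle point and 2.16 Å after the step. What angles does C1 make at the metal with these anchors? At the saddle point the angle N5-Rh6-C1 is 76°, after the step 78°, and at the saddle point the angle O2-Rh6-C1 comes to 100°.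

What does the passage cost? OrbMol v2 aims to copy ωB97M-V/def2-TZVPD, and a small network trained at that level on like steps corrected the electronic energies. The complex carries one positive charge, and no counterion was included. Gas-phase electronic energy is meant, counted from the first minimum. The path crosses a saddle point 9.1 kcal/mol above the start. A single starting conformer underlies the barrier. The second minimum sits 5.2 kcal/mol below the first. The profile also carries a return barrier of 14.3 kcal/mol. The electronic energies include no zero-point energy, while a hydrogen moves in this step.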